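`Clc1ccccc1/[CH:7]=[CH:5]/[O:9][CH2:4][C:1]#[CH:6]>>Clc1ccccc1[C@@H:7]([CH:6]=[C:1]=[CH2:4])[CH:5]=[O:9]`

`CCOC(=O)/[CH:7]=[CH:5]/[O:9][CH2:4][C:1]#[CH:6]>>CCOC(=O)[C@H:7]([CH:6]=[C:1]=[CH2:4])[CH:5]=[O:9]`

Taken from left to right as drawn, the one reaction is a propargyl Claisen-type [3,3]-sigmatropic rearrangement to an allene and so is the other.

The single change between the two structures is the group on C7: a 2-chlorophenyl ring in the 2-chlorophenyl member, an ethoxycarbonyl group in the ethoxycarbonyl member. The left-hand side of each reaction is an open-chain ether: O9 joins C5, one end of the alkene C5-C7, to the methylene carbon C4, and C4 carries the terminal alkyne of C1 and C6. The right-hand side of each reaction is an aldehyde and an allene on one carbon, C7: the aldehyde carbon is C5, and the allene runs C6, C1, C4. In both members the new bond is C7-C6, and the bond that breaks is O9-C4. C5-O9 rises to a double bond, and so does C4-C1. C7-C5 drops to a single bond, and C1-C6 goes from a triple to a double bond. On both sides of each reaction the changed group is bonded directly to C7, an atom whose bonds change. In the 2-chlorophenyl member the chlorine stands on the ring carbon next to the one bonded to C7. In the ethoxycarbonyl member the carbonyl carbon is bonded to C7, and the ethyl group stands on the ester oxygen beyond it.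

Neither kind of energy has structures of its own: structures and harmonic frequencies are those of B3LYP-D3(BJ)/def2-SVP; for both members the reaction energy is taken between the reactant and the product, each at its lowest located minimum, right-hand side less left-hand side; the four reaction energies are computed at B3LYP-D3(BJ)/def2-SVP for the gas phase; lower means further towards the negative; at 1.0 kcal/mol or less apart, two reaction energies are too close to call; free energy is meant at 298.15 K, with each molecule as an ideal gas at 1 atm.

In electronic energy the 2-chlorophenyl member shows a reaction energy of -21.0 kcal/mol, the ethoxycarbonyl member one of -15.9 kcal/mol; the two differ by 5.1 kcal/mol, with the 2-chlorophenyl member the lower.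

For the reaction energy in free energy the calculation returns -21.9 kcal/mol for the 2-chlorophenyl member and -18.2 kcal/mol for the ethoxycarbonyl member: the 2-chlorophenyl member is lower in reaction energy by 3.7 kcal/mol.

On paper, the ethoxycarbonyl member's reaction forwards and the 2-chlorophenyl member's backwards add up to an exchange, whose energy is the ethoxycarbonyl member's reaction energy less the 2-chlorophenyl member's.

The shifts from electronic energy to free energy are -0.9 kcal/mol (the 2-chlorophenyl member) and -2.3 kcal/mol (the ethoxycarbonyl member); that takes the difference from +5.1 kcal/mol to +3.7 kcal/mol: a change of 1.4 kcal/mol.

In this class, where 79 pairs of 54 reactions are counted, the median sizes are 1.2 kcal/mol for the shift of a reaction energy and 0.9 kcal/mol for the change of a difference; in eight pairs out of ten the change stays at 1.5 kcal/mol or less; for the 69 pairs that can be ranked in electronic energy, the ranking in free energy is the same in 67, reversed in none and too close to call in 2; this pair is part of that count.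

For one more pair from the class, the difference in free energy can be put equal to the one in electronic energy, a rule that is off by 1.5 kcal/mol or less eight times out of ten; of the 69 ranked pairs the ranking survives in 67; one reaction energy alone shifts by 1.2 kcal/mol in the median, more than the 0.9 kcal/mol of a difference but short of double; the counts compare one setting with the other and give no verdict on the harmonic treatment.

In this pair the difference changes by 1.4 kcal/mol, within the rule's 1.5 kcal/mol; in electronic energy as in free energy, the lower reaction energy belongs to the 2-chlorophenyl member.

How often such an estimate holds was counted on some computed cases of the class; for further cases it may hold less often.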